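Question: for the addition of `O=[C:3]=[O:5]` to `N#C[C:6]([NH2:1])=[C:4]=N` to give `[H]/N=C(C#N)/C(=N\[H])C(=O)O`, how high is the barrier, how long are the two forming bonds at the transition state, and where between reactants and product does the transition state stand?

The forecaster thought at once of a ring of six reacting atoms, made up of H1, N1, C6, C4, C3 and O5. The forecaster reasoned that the amino group on C6 pushes electron density toward C4, and that C4 would therefore be a good nucleophile toward C3. It reasoned that the cyano group on C6 pulls the other way and should help H1 to leave N1. The forecaster judged the triatomic partner to be a weak electrophile that would have to bend at the transition state. It thought that the hydrogen would have to be held between two atoms at that point, and the barrier was expected to be neither trivial nor prohibitive on both counts. For the geometry, the forecaster assumed that a carbon-carbon bond of this kind would have come a good distance at the transition state. The hydrogen was expected to sit roughly in the middle between N1 and O5, with the contact to O5 somewhat stretched against its final value. The forecaster pictured both events as equally incomplete and expected the product to be close in energy to the reactants. The forecaster concluded that the transition state should be central.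

What the drawn structures fix is the following. Two bonds form, C3-C4 and O5-H1, and one bond, N1-H1, breaks. C4-C6 drops to a single bond, C6-N1 rises to a double bond, and C3-O5 drops to a single bond. The product side is one molecule, in which C4 carries the new carboxylic acid group and C6 keeps its cyano group.

The energies are electronic energies at B3LYP-D3/TZVP in the gas phase, each side as the set optimised it, each molecule on its own: the energies and the saddle point come from the RGD1 data set, which assigned the saddle point to this reaction with a trained classifier and reports no path followed from it at a DFT level. Ours are the bond orders (Wiberg, IAO basis) and the IAO charges, at B3LYP-D3(BJ)/def2-SVP on the set's geometries.

The geometry comes before the energies. For the carbon-carbon contact, the optimised saddle point has a C3-C4 distance of 1.75 Å at the transition state, with a C3-C4 bond order of 0.59. On that length, the forecast of 1.95 Å for C3-C4 was 0.20 Å too long. The hydrogen is the next thing to ask about. The same structure has an O5-H1 distance of 1.83 Å and an N1-H1 distance of 1.03 Å. The forecast of 1.35 Å for O5-H1 was 0.48 Å too short. The bond orders of these two contacts to hydrogen are an O5-H1 bond order of 0.08 and an N1-H1 bond order of 0.79.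

The three bonds of the ring that only change their order can be read in the same picture. The calculation finds a C4-C6 bond order of 1.18, a C6-N1 bond order of 1.43 and a C3-O5 bond order of 1.52.

Now the energies. The climb comes out as a 31.7 kcal/mol barrier above the separate reactants. As to its height, the blind forecast of 27.0 kcal/mol for the barrier was 4.7 kcal/mol too low. The balance between the two sides is a 5.6 kcal/mol reaction energy. At this level, the product lies higher relative to the separate reactants than the forecaster expected. For the back reaction there is a reverse barrier above the product that comes to 26.1 kcal/mol.

What remains is how far each forming or breaking bond stands between its reactant value and its product value. In shares of the change: C3-C4 has made 66% of its change in bond order at the transition state, and O5-H1 has made 11% of its change in bond order. For the breaking bond, N1-H1 has made 15% of its change in bond order. At the transition state, C3-C4 is further along than O5-H1. The forecaster's guess that carbon-carbon bond formation and hydrogen transfer would be equally incomplete does not hold. At the transition state, N1-H1 and O5-H1 are about equally far along. On average the three forming and breaking bonds stand at 31% of their change in bond order at the transition state. Concerning the place of the transition state, the blind forecast that the transition state would be central does not hold: the saddle point is early.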